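Bonds to make and break, by the labels in `C[C:4]#[N+:5][N-:2]/[CH:7]=[N:1]/c1ccc(Cl)cc1>>C[c:4]1[n:5][n:2][cH:7][n:1]1-c1ccc(Cl)cc1`: C4-N1 has to be made, and no bond has to be broken outright. The step drawn here, read from left to right, is a ring closure of an N-imidoyl nitrile imine to a 4H-1,2,4-triazole. The reactant is an open chain. C4 carries a methyl group and is triple-bonded to N5, N5 is joined to N2, N2 is joined to C7, C7 carries one hydrogen and is double-bonded to N1, and N1 carries a para-chlorophenyl group. The formal charges are plus on N5 and minus on N2, and the product as drawn has none. C4 and N1 are the two ends of this chain, and the new C4-N1 bond closes a five-membered ring. Written with alternating single and double bonds in that ring, N2-C7 rises to a double bond, C7-N1 drops to a single bond, and C4-N5 goes from triple to double. In the product N1 has three single bonds, to C4, to C7 and to the aryl carbon. A barrier is counted from the reactant at its lowest located minimum; every structure stays as optimised in the gas phase; a solvent model changes the energy alone; one level serves throughout, B3LYP-D3(BJ)/def2-SVP, and the energies are electronic. From the gas phase to a conductor-like polarizable continuum model of acetonitrile this step's barrier goes from 6.2 kcal/mol to 7.1 kcal/mol; the shift with the change of medium is +0.9 kcal/mol. Looking at all 65 counted steps of this class, the shifts centre on a median of +0.9 kcal/mol, with eight of ten inside +0.1 kcal/mol to +1.4 kcal/mol; this step, itself counted, lies within that span. With a further step of the class in view, add 0.9 kcal/mol to its barrier in the gas phase to estimate the one in the conductor-like model of acetonitrile; the margin on that is 0.8 kcal/mol, the farthest that the span runs from its median; the margin tells how well the one medium's barrier can stand in for the other's, nothing on the continuum model's accuracy; with 0.8 kcal/mol of margin on 0.9 kcal/mol, eight cases of ten share the sign of the shift, while its size runs from +0.1 kcal/mol to +1.4 kcal/mol: which way is settled, how far is not. Put to this step, the rule gives 6.2 kcal/mol plus 0.9 kcal/mol, or 7.1 kcal/mol: to the tenth the barrier computed in the conductor-like model of acetonitrile; with nothing added the gap would be 0.9 kcal/mol.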